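`CS[C:6](=[S:9])[O:7][CH2:3]/[CH:4]=[CH:2]/c1ccccc1F`

A: Start from the ring of six reacting atoms, S9, C6, O7, C3, C4 and C2, in `CS[C:6](=[S:9])[O:7][CH2:3]/[CH:4]=[CH:2]/c1ccccc1F>>CS[C:6]([S:9][C@@H:2](c1ccccc1F)[CH:4]=[CH2:3])=[O:7]`.

A: The step drawn here, read from left to right, is a [3,3] rearrangement of an O-allylic thiono compound to the S-allylic thiolo compound, drawn as one step.

B: Which bonds have to change in that ring?

A: S9-C2 forms and O7-C3 breaks. Around the ring, C6-O7 rises to a double bond and S9-C6 drops to a single bond. C3-C4 rises to a double bond and C4-C2 drops to a single bond.

B: What sits on those atoms?

A: C6 carries a methylthio group outside the ring. C2 carries a benzene ring with a fluorine on the carbon next to the point of attachment. C3 is a methylene end, bound to O7 in the reactant and ending as the terminal carbon of a vinyl group.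

B: That leaves three questions open. Do the two bonds change in one movement, or does an intermediate stand between the ends? Which of them changes sooner? And where does the saddle point lie between reactant and product?

A: Take the geometry of the saddle point. The ring there is a boat, and the optimised structure has lengths of 2.73 Å for S9-C2 and 2.06 Å for O7-C3 at the transition state. For comparison, the reactant has an O7-C3 distance of 1.45 Å at the reactant end of the path, and the product has an S9-C2 distance of 1.87 Å at the product end of the path.

B: How far has each bond come?

A: Charges are IAO charges and bond orders are Wiberg bond orders in the IAO basis, at B3LYP-D3(BJ)/def2-SVP. The saddle point has an S9-C2 bond order of 0.24 at the transition state and an O7-C3 bond order of 0.30. In terms of progress, S9-C2 has made 25% of its change in bond order, and O7-C3 has made 66% of its change in bond order.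

B: Then what is the sequence along the path?

A: Along the path O7-C3 changes before S9-C2. The path has a single stage, and the calculation assigns a synchronicity of 0.56 at the transition state.

B: Which motion carries the imaginary mode?

A: The saddle point has a single imaginary frequency of 270i cm-1, and of the stretching of the two forming and breaking bonds in the imaginary mode, O7-C3 makes up 82%.

B: Does O7 take up charge as its bond to C3 opens?

A: The calculation places a charge of -0.30 e on O7 at the reactant end of the path and a charge of -0.40 e on O7 at the transition state.

B: And the position of the saddle point?

A: This is a central transition state, and the two forming and breaking bonds have made 46% of their change in bond order on average at the transition state.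

B: How high is the climb, then?

A: Energies are given in electronic energy at ωB97M-V/def2-TZVP//B3LYP-D3(BJ)/def2-SVP in the gas phase and a barrier is counted from the minimum at the reactant end of the path, unless something else is named. The calculation gives a 29.4 kcal/mol barrier in electronic energy above the minimum at the reactant end of the path at ωB97M-V/def2-TZVP//B3LYP-D3(BJ)/def2-SVP in the gas phase.

B: Where does the step end?

A: The path closes at the S-allylic product with a reaction energy of -7.2 kcal/mol in electronic energy between the minima at the two ends of the path at ωB97M-V/def2-TZVP//B3LYP-D3(BJ)/def2-SVP in the gas phase.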